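`CN[c:8]1o[n:3][c:7](C)[cH:6]1`

Which bonds have to be made and broken among C8, N3, C7 and C6 in `CN[c:8]1o[n:3][c:7](C)[cH:6]1>>CN[C:8]12O[N:3]1[C:7](C)=[CH:6]2`? In this step a carbon-nitrogen bond forms, an aromatic carbon-carbon bond becomes a double bond, an aromatic carbon-carbon bond becomes a single bond, an aromatic carbon-nitrogen bond becomes a single bond, an aromatic carbon-oxygen bond becomes a single bond and an aromatic nitrogen-oxygen bond becomes a single bond; the steps of its class, steps that start from one molecule, taken from two public data sets and computed anew, all share this pattern of bonds between the same elements. The class takes in which changing bonds share an atom and leaves out all else in a structure; in size the members go up to 10 non-hydrogen atoms. The reactant is a five-membered aromatic ring of C8, the ring oxygen, N3, C7 and C6. C8 is bonded to the ring oxygen and to C6, and it bears a methylamino group, whose nitrogen carries one hydrogen and one methyl group. C7 bears a methyl group and C6 bears one hydrogen. N3 bears no substituent; its two neighbours are the ring oxygen and C7. C8 and N3 are not bonded to each other in the reactant. OK, the changes by label: C8-N3 is the one new bond, and it forms across the ring. No bond breaks outright. C8-C6 drops to a single bond, C7-N3 drops to a single bond, and C7-C6 rises to a double bond. The product is a bicycle whose two rings share the new C8-N3 edge: a three-membered ring of C8, N3 and the oxygen, and a four-membered ring of C8, C6, C7 and N3. C8 now bears the methylamino nitrogen, the oxygen, N3 and C6, and N3 now has three ring bonds, to C7, the oxygen and C8. Geometries from B3LYP-D3(BJ)/def2-SVP; on them electronic energies in the gas phase, barriers from the minimum at the reactant end of the path. 78.7 kcal/mol at B3LYP-D3(BJ)/def2-SVP, 74.7 kcal/mol at ωB97M-V/def2-TZVP: this step's barrier moves by -4.0 kcal/mol between the two. Over 33 steps of the class, computed alike, that change has a median of -3.3 kcal/mol; its middle eight tenths run from -4.0 kcal/mol to -2.8 kcal/mol: this step lies at the lower edge of that span. What carries over to a next step computed alike is the barrier at B3LYP-D3(BJ)/def2-SVP plus the class's median, with an allowance of 0.7 kcal/mol, as an estimate of the barrier at ωB97M-V/def2-TZVP: it held in eight of ten or more of these steps. With nothing added this step's barriers at B3LYP-D3(BJ)/def2-SVP and at ωB97M-V/def2-TZVP lie 4.0 kcal/mol apart; adding the median gives 75.4 kcal/mol and leaves 0.7 kcal/mol: within the allowance. This step belongs to the 33 steps counted.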